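Let us put the step on the board: `C(C)(C)C[C@H]([N:9]1Cc2c(C1)cccc2)C(=O)OC.[Cl:2][CH2:4]C(NC)=O>>C(C)(C)C[C@H]([N+:9]1([CH2:4]C(NC)=O)Cc2c(C1)cccc2)C(OC)=O.[Cl-:2]`.

We begin with the substrate, at N9. That nitrogen carries three carbons: two ring methylene groups and a methine carbon that bears the methyl ester and an isobutyl group. The substrate holds a five-membered ring fused to a benzene ring, and those two methylene groups belong to it. Now the other partner. In the chloroacetamide, C4 is a methylene carbon with two neighbours: Cl2 and the amide carbonyl carbon, whose nitrogen bears a methyl group.

As drawn, the step is a substitution of halide by a tertiary amine.

We can read the changes off the drawing. N9-C4 forms and C4-Cl2 breaks: one new bond, one lost. In the product N9 bears four carbons, and Cl2 is chloride.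

So what is open? We have an ester and an isobutyl group one atom away from N9, and a carbonyl group on C4. How long are the two reacting bonds at the transition state? We hold them against C4-Cl2 at 1.79 Å at the start of the path and N9-C4 at 1.51 Å at the product end. The saddle point itself has N9-C4 of length 2.00 Å and C4-Cl2 at 2.36 Å at the saddle point.

How far has each bond changed there? For that question, GFN2-xTB provided both the charges and the Wiberg bond orders. The computed structure has N9-C4 with a bond order of 0.40 in the transition state beside C4-Cl2 with a bond order of 0.45.

Which partner gives electrons to the other? The substrate has given up charge at the transition state, and the chloroacetamide has taken up charge at the saddle point.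

That leaves one question on the board: what is the barrier? The neural network potential OrbMol v2 provided the structures and energies. For the energy, values are gas-phase free energy (Grimme's treatment of low modes, 1 atm and 298 K), counted from the separated molecules, unless said otherwise. The computation finds a barrier of 36.2 kcal/mol. The barrier belongs to one starting conformer. The potential approximates ωB97M-V/def2-TZVPD.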